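A: Start with what is drawn. The reactant `N[c:4]1nc(O)[cH:8][nH:1]1` is a five-membered ring. N1 carries its own hydrogen and sits between C4 and C8. C4 bears the amino group. C8 bears H8, and its other ring neighbour is the carbon with the hydroxyl group.

B: And the product?

A: `N[C:4]1=NC(O)=[C-:8][NH2+:1]1`. H8 has left C8 and now sits on N1. N1 then holds two hydrogens and a formal positive charge, and C8 is left with a formal negative charge. The amino and hydroxyl groups stay where they are.

B: So the list of bonds is short. C8-H8 breaks, N1-H8 forms. N1 and C8 are direct neighbours, so the hydrogen moves from one atom to the adjacent one.

A: Yes, and the reacting atoms N1, C8 and H8 make a ring of three atoms at the transition state.

B: Then my questions. Does the path hold any stop on the way? Where on it does the transition state lie? How do the two bonds to H8 stand relative to each other there? And how high is the climb?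

A: Conventions come next, one for the bonds and one for the energies. For the bonds, bond orders are Wiberg bond orders in the IAO basis. For the energies, the level is B3LYP-D3(BJ)/def2-SVP in the gas phase and the energies are given in electronic energy, unless something else is named; a barrier is counted from the minimum at the reactant end of the path.

B: Good. The stop on the way?

A: The calculation finds that the path has a single stage.

B: Then go to the top. I want to see how H8 is held between C8 and N1 at that place.

A: The calculation gives the hydrogen between its two partners like this: 63% into the stretch of the path in which the bonds change, the electronic energy at B3LYP-D3(BJ)/def2-SVP in the gas phase stands at 95.2 kcal/mol above the minimum at the reactant end of the path; N1-H8 is 1.12 Å long (bond order 0.60), C8-H8 is 1.50 Å long (0.26).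

B: Is that point the transition state itself?

A: It is; the transition state comes at 63% of the stretch of the path in which the bonds change. And judged by how far the bond changes have come, the transition state is late.

B: What about the two bonds against each other at that spot?

A: By the computed bond orders, C8-H8 and N1-H8 are about equally far along at the transition state.

B: Now the height, as a barrier.

A: For the hydrogen shift the calculation gives a barrier of 95.2 kcal/mol in electronic energy above the minimum at the reactant end of the path at B3LYP-D3(BJ)/def2-SVP in the gas phase.

B: Is there a second opinion on the same geometry?

A: There is: the calculation gives a barrier of 91.8 kcal/mol in electronic energy above the minimum at the reactant end of the path at ωB97M-V/def2-TZVP//B3LYP-D3(BJ)/def2-SVP in the gas phase.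

B: One thing is left. Beyond the top, near the product end, look at H8 again. What remains between it and C8, what does N1 hold, and where does the energy stand?

A: At the close of the transfer the calculation places the hydrogen on nitrogen: 98% into the stretch of the path in which the bonds change, the electronic energy at B3LYP-D3(BJ)/def2-SVP in the gas phase stands at 91.1 kcal/mol above the minimum at the reactant end of the path; N1-H8 is 1.04 Å long (bond order 0.82), C8-H8 is 1.87 Å long (0.05).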